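`C[CH:1]=[N+:2]=[N-:4].c1coc([C:5]#[CH:8])n1>>C[C@H:1]1[N:2]=[N:4][C:5](c2ncco2)=[CH:8]1`

`CN(C)C(=O)[CH:1]=[N+:2]=[N-:4].c1coc([C:5]#[CH:8])n1>>CN(C)C(=O)[C@@H:1]1[N:2]=[N:4][C:5](c2ncco2)=[CH:8]1`

One class holds both reactions shown: taken from left to right as drawn, either one is a 1,3-dipolar cycloaddition of a diazo compound to an alkyne.

The same alkyne stands on the left-hand side of both reactions: `[CH:8]#[C:5]c1ncco1`, with an oxazole ring on C5 and a hydrogen on C8. Its partner on that side carries the same diazo unit in both reactions, the atoms C1, N2 and N4 in a row, with a formal plus charge on N2 and a formal minus charge on N4. In the methyl member that partner is `CC=[N+]=[N-]`; in the dimethylcarbamoyl member it is `CN(C)C(=O)C=[N+]=[N-]`.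

The right-hand side of each reaction holds one molecule: `C[C@@H:1]1[CH:8]=[C:5](c2ncco2)[N:4]=[N:2]1` in the methyl member and `CN(C)C(=O)[C@H:1]1[CH:8]=[C:5](c2ncco2)[N:4]=[N:2]1` in the dimethylcarbamoyl member. Each has a ring of five atoms: C1, N2, N4, C5 and C8.

Two bonds are new on the right-hand side, the same two in both members. C1-C8 forms, joining the diazo carbon to the end carbon of the alkyne. N4-C5 forms, joining the end nitrogen to the carbon that bears the oxazole ring. C1-N2 drops to a single bond. C8-C5, a triple bond on the left, is a double bond on the right. No pair of bonded atoms comes apart, and the formal charges on N2 and N4 are gone.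

The one group changed from member to member is the methyl group, replaced by the dimethylcarbamoyl group. On each side of the reaction it sits directly on C1, an atom whose bonds change, and on the right-hand side C1 is a ring atom.

For both members the reaction energy is taken between the separate, relaxed molecules of the two sides, right-hand side less left-hand side; the four numbers rest on the structures optimised at B3LYP-D3(BJ)/def2-SVP; what is compared throughout is the electronic reaction energy in the gas phase; reaction energies are ranked with their signs, the more negative being the lower, and not ranked at 1.0 kcal/mol or less apart.

For the reaction energy at B3LYP/def2-SVP the calculation returns -53.1 kcal/mol for the methyl member and -45.2 kcal/mol for the dimethylcarbamoyl member, so that the methyl member lies 7.9 kcal/mol lower.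

At B3LYP-D3(BJ)/def2-SVP the reaction energy of the methyl member is -58.5 kcal/mol and that of the dimethylcarbamoyl member -51.3 kcal/mol, so that the methyl member lies 7.2 kcal/mol lower.

Run the dimethylcarbamoyl member's reaction forwards and the methyl member's backwards, on paper: the energy of that exchange is the dimethylcarbamoyl member's reaction energy less the methyl member's.

From B3LYP/def2-SVP to B3LYP-D3(BJ)/def2-SVP, -5.4 kcal/mol is the shift of the methyl member's reaction energy and -6.1 kcal/mol that of the dimethylcarbamoyl member's; the difference between the two changes by 0.7 kcal/mol, from +7.9 kcal/mol to +7.2 kcal/mol.

In this class, where 566 pairs of 491 reactions are counted, signs aside, the median is 6.8 kcal/mol for a reaction energy's shift and 0.8 kcal/mol for a difference's change, and 1.6 kcal/mol bounds the change in eight pairs out of ten; ranking is possible at B3LYP/def2-SVP for 415 pairs: at B3LYP-D3(BJ)/def2-SVP the ranking comes out the same in 372, opposite in 7, too close to call in 36; this pair was itself counted for the class.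

On a further pair from this class, estimate the difference at B3LYP-D3(BJ)/def2-SVP by the one at B3LYP/def2-SVP; eight times out of ten the two lie within 1.6 kcal/mol; the ranking is kept in 372 of 415 ranked pairs; single reaction energies are shifted at least twice as much, 6.8 kcal/mol against 0.8 kcal/mol in the median; the accuracy of either level is not what these counts test.

For this pair the rule is off by 0.7 kcal/mol, a miss within the 1.6 kcal/mol that covers eight pairs in ten; the ranking is the same both times: the methyl member lies lower at B3LYP/def2-SVP and at B3LYP-D3(BJ)/def2-SVP.

How often such an estimate holds was counted on some computed cases of the class; for further cases it may hold less often.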